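I start from the drawing, and I read it before I ask for any energy. The step as drawn is `COCC(C)(C)[C@:6]1([Cl:1])[N:2]=[N:9]1>>COCC(C)(C)[C:6][Cl:1].[N:2]#[N:9]`. C6 is the atom to watch. It carries Cl1 and a carbon neighbour, and that neighbour holds two methyl groups and a methoxymethyl group. C6 has no hydrogen on it. The drawn ring has three atoms. N2 and N9 are its nitrogens, joined to each other by a double bond. C6-N2 breaks. C6-N9 breaks. Both of these bonds sit on C6. N2-N9 is drawn double on the left and triple on the right. On the right, C6 keeps Cl1 and its carbon neighbour, and N2 and N9 stand apart as their own molecule.

As drawn, from left to right, this step is a loss of dinitrogen from a diazirine to a carbene.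

What stays open? How high is the saddle point? Which number do I call the barrier? From which zero do I count it?

I fix my convention now: barriers are counted from the reactant at its lowest located minimum; unless something else is named they are given in electronic energy, in the gas phase, at ωB97M-V/def2-TZVP//B3LYP-D3(BJ)/def2-SVP. The step faces a 35.5 kcal/mol barrier above the reactant at its lowest located minimum, in electronic energy at ωB97M-V/def2-TZVP//B3LYP-D3(BJ)/def2-SVP in the gas phase.

I leave bare electronic energy and go through the other kinds in turn. Zero-point energy comes in next, and the step carries a 33.2 kcal/mol barrier above the reactant at its lowest located minimum, in electronic energy with zero-point energy at ωB97M-V/def2-TZVP//B3LYP-D3(BJ)/def2-SVP in the gas phase.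

Enthalpy is my next stop. The enthalpy of activation is the enthalpy of the saddle point minus the enthalpy of the starting structure. The calculation assigns the step a 33.6 kcal/mol barrier above the reactant at its lowest located minimum, in enthalpy at ωB97M-V/def2-TZVP//B3LYP-D3(BJ)/def2-SVP in the gas phase.

Free energy comes after that, and the step carries a 32.7 kcal/mol barrier above the reactant at its lowest located minimum, in free energy (harmonic, 1 atm) at ωB97M-V/def2-TZVP//B3LYP-D3(BJ)/def2-SVP in the gas phase. What about the treatment of low modes? Here the step carries a 32.7 kcal/mol barrier above the reactant at its lowest located minimum, in free energy (low modes after Grimme, 1 atm) at ωB97M-V/def2-TZVP//B3LYP-D3(BJ)/def2-SVP in the gas phase.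

Now I turn to the standard state. The step stands at a 32.7 kcal/mol barrier above the reactant at its lowest located minimum, in free energy (harmonic, 1 M) at ωB97M-V/def2-TZVP//B3LYP-D3(BJ)/def2-SVP in the gas phase. With both changes made, I write down a 32.7 kcal/mol barrier above the reactant at its lowest located minimum, in free energy (low modes after Grimme, 1 M) at ωB97M-V/def2-TZVP//B3LYP-D3(BJ)/def2-SVP in the gas phase.

Where does the count start? So far I have counted from the zero I fixed above. The minimum at the reactant end of the path is a starting point of its own. Counted from there, the step has a 35.3 kcal/mol barrier above the minimum at the reactant end of the path, in electronic energy at ωB97M-V/def2-TZVP//B3LYP-D3(BJ)/def2-SVP in the gas phase.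

Where does the step lead? The path has a reaction energy of 8.6 kcal/mol between the minima at the two ends of the path, in electronic energy at ωB97M-V/def2-TZVP//B3LYP-D3(BJ)/def2-SVP in the gas phase. The path also has a reaction energy of 13.6 kcal/mol between the minima at the two ends of the path, in electronic energy at B3LYP-D3(BJ)/def2-SVP in the gas phase.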